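All four paths start from the same two molecules, so those come first. One is `C/[N+:7]([CH2-:2])=[CH:8]\C#N`, a dipole running C2, N7, C8, with a methyl group on N7 and the cyano group on C8. The other is the imine `COC[N:5]=[CH2:3]`, with a methoxymethyl group on N5. Each path joins the dipole's ends, C2 and C8, to the imine's C3 and N5, and on each path C3-N5 and N7-C8 drop to single bonds. Each product as drawn holds a five-membered ring.

What has to be known next is which atom meets which. One orientation is drawn as `C/[N+:7]([CH2-:2])=[CH:8]\C#N.COC[N:5]=[CH2:3]>>COC[N:5]1[C@H:8](C#N)[N:7](C)[CH2:2][CH2:3]1`: C8-N5 and C2-C3 form. The exo carbon to unsubstituted carbon path and the endo carbon to unsubstituted carbon path both belong to it. The other orientation is drawn as `C/[N+:7]([CH2-:2])=[CH:8]\C#N.COC[N:5]=[CH2:3]>>COC[N:5]1[CH2:2][N:7](C)[C@@H:8](C#N)[CH2:3]1`: C8-C3 and C2-N5 form. The exo carbon to substituted carbon path and the endo carbon to substituted carbon path belong to that one. Within an orientation, the paths differ by name alone: exo has the methoxymethyl group on N5 pointing away from N7, the dipole's middle atom, and endo has it pointing to the side of N7.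

Three things are open. How far apart are the reacting atoms at each transition state? What barrier does each path have? And what in the four transition states goes along with those barriers?

One convention has to stand before any atom is read: the bond orders are of Wiberg's kind, in the IAO basis and the charges are IAO charges, at B3LYP-D3(BJ)/def2-SVP. Now the distances. For the orientation that joins C8 to N5, the optimised structures show lengths of 2.47 Å for C8-N5 and 2.18 Å for C2-C3 at the transition state of the exo carbon to unsubstituted carbon path and lengths of 2.47 Å for C8-N5 and 2.12 Å for C2-C3 at the transition state of the endo carbon to unsubstituted carbon path. For the orientation that joins C8 to C3, they show lengths of 2.23 Å for C8-C3 and 2.29 Å for C2-N5 at the transition state of the exo carbon to substituted carbon path and lengths of 2.34 Å for C8-C3 and 2.18 Å for C2-N5 at the transition state of the endo carbon to substituted carbon path. How far along the path do these structures stand? The transition state is early in all four paths. Is one new bond ahead of the other anywhere? C2-N5 and C8-C3 are about equally far along at the transition state of the endo carbon to substituted carbon path.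

Now the barriers, and first what is counted: unless something else is named, an energy here is an electronic energy at ωB97M-V/def2-TZVP on geometries from B3LYP-D3(BJ)/def2-SVP in the gas phase and a barrier is counted from the separated molecules. In the calculation, in rising order of the barrier in electronic energy above the separated molecules at ωB97M-V/def2-TZVP//B3LYP-D3(BJ)/def2-SVP in the gas phase: the endo carbon to substituted carbon path, -1.5 kcal/mol; the exo carbon to substituted carbon path, -0.4 kcal/mol; the endo carbon to unsubstituted carbon path, 1.5 kcal/mol, and the exo carbon to unsubstituted carbon path, 1.8 kcal/mol, about the same. Do the products differ as well? For these, the computed values are as follows in the same terms: in rising order of the reaction energy in electronic energy between the separate, relaxed molecules of the two sides at ωB97M-V/def2-TZVP//B3LYP-D3(BJ)/def2-SVP in the gas phase: the endo carbon to unsubstituted carbon path, -56.8 kcal/mol, and the exo carbon to unsubstituted carbon path, -56.8 kcal/mol, and the endo carbon to substituted carbon path, -56.6 kcal/mol, and the exo carbon to substituted carbon path, -56.6 kcal/mol, about the same.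

What does exo against endo do within one orientation? For the orientation that joins C8 to C3, the barrier in electronic energy above the separated molecules at ωB97M-V/def2-TZVP//B3LYP-D3(BJ)/def2-SVP in the gas phase of the endo carbon to substituted carbon path lies 1.1 kcal/mol below that of the exo carbon to substituted carbon path. The endo carbon to substituted carbon path is favoured over the exo carbon to substituted carbon path, of the paths computed. And between the orientations? Here, the barrier in electronic energy above the separated molecules at ωB97M-V/def2-TZVP//B3LYP-D3(BJ)/def2-SVP in the gas phase of the endo carbon to unsubstituted carbon path lies 3.0 kcal/mol above that of the endo carbon to substituted carbon path. The calculation comes to a range of 3.3 kcal/mol between the lowest and the highest value of the barrier in electronic energy above the separated molecules at ωB97M-V/def2-TZVP//B3LYP-D3(BJ)/def2-SVP in the gas phase in the series.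

Which atoms carry a different charge across the four transition states? Start with C8, the carbon that holds the cyano group. The calculation has, in rising order of the charge on C8 at the transition state: the endo carbon to substituted carbon path, -0.22 e; the exo carbon to substituted carbon path, -0.19 e; the endo carbon to unsubstituted carbon path, -0.15 e, and the exo carbon to unsubstituted carbon path, -0.14 e, about the same. Does the charge on C8 go with the barrier?

Among the four paths, in every pair that differs in both, the lower barrier in electronic energy above the separated molecules at ωB97M-V/def2-TZVP//B3LYP-D3(BJ)/def2-SVP in the gas phase goes with the more negative charge on C8 at the transition state.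

Now the other end of the dipole, C2. There the calculation has, in rising order of the charge on C2 at the transition state: the exo carbon to unsubstituted carbon path, -0.24 e, and the endo carbon to unsubstituted carbon path, -0.22 e, about the same; the exo carbon to substituted carbon path, -0.15 e, and the endo carbon to substituted carbon path, -0.14 e, about the same. Does the charge on C2 go with the barrier?

Among the four paths, in every pair that differs in both, the lower barrier in electronic energy above the separated molecules at ωB97M-V/def2-TZVP//B3LYP-D3(BJ)/def2-SVP in the gas phase goes with the less negative charge on C2 at the transition state; in one further pair the barrier differs though that charge does not.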